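What could the forecaster see, and what not? It saw the reactant `C[CH:3]1[NH:2][CH:7](N)C[CH2:1]1`, the two products `[H]/[N:2]=[CH:3]\C` and `N[CH:7]1C[CH2:1]1`, and which bonds change. It saw no energy, no distance and no bond order.

What do the drawn structures say by themselves? The reactant is a saturated ring of five atoms. N2 sits between C3 and C7 in that ring. C3 bears a methyl group, and C7 bears an amino group outside the ring. Between reactant and products C1-C3 breaks and C7-N2 breaks, while C7-C1 forms and closes a ring of three carbon atoms. C3-N2 rises to a double bond. The four reacting atoms make up a ring of four at the saddle point.

How did the forecaster reason toward a barrier? The forecaster pictured the methylene C1 shifting from C3 to C7 while the imine is expelled. It reasoned that several atoms would have to move at once and that the overlap of orbitals would be awkward, so it expected a costly step. The forecaster thought that the amino group on C7 could ease the loosening of C7-N2, and that N2 could carry negative charge for a while. It reasoned that the methyl group on C3 would help only mildly. In the forecaster's view these groups would soften the cost and would not remove it.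

How did it reason toward the look of the transition state? The forecaster argued that a three-membered ring and an imine in place of the five-membered ring should make the products the costlier side. It expected a saddle point that would therefore look like the products, with C7-N2 largely gone and C7-C1 close to made. Its guessed distances for these two bonds should be read in that light.

What geometry does the calculation give? The saddle point has C7-C1 at 2.24 Å and C1-C3 at 2.02 Å and C7-N2 at 2.76 Å at the transition state.

How far has each bond changed there? A word on terms: by bond order is meant the Wiberg bond order in the IAO basis, by charge the IAO charge, at B3LYP-D3(BJ)/def2-SVP on the data set's geometries. On the ring-closing bond, C7-C1 has made 21% of its change in bond order at the transition state. On the two breaking bonds, C1-C3 has made 44% of its change in bond order, and C7-N2 has made 82% of its change in bond order. For the imine bond the calculation gives a bond order of 1.44 for C3-N2. As an average, the three forming and breaking bonds have made 49% of their change in bond order on average.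

Where does the charge sit? The calculation puts -0.66 e on N2 and 0.09 e on C7.

How high is the saddle point? A convention comes before the energies: unless something else is named, an energy here is an electronic energy at B3LYP-D3/TZVP in the gas phase, and a barrier is counted from the reactant as the data set optimised it on its own. The RGD1 data set gives the energies, at B3LYP-D3/TZVP; ours, on the set's geometries, are the bond orders and charges, at B3LYP-D3(BJ)/def2-SVP; the set assigned the saddle point to this reaction with a trained classifier, and it reports no path followed from it at a DFT level. The calculation gives an 87.2 kcal/mol barrier in electronic energy at B3LYP-D3/TZVP in the gas phase (above the reactant as the data set optimised it on its own).

How do the two sides compare? The calculation gives a 37.8 kcal/mol reaction energy in electronic energy at B3LYP-D3/TZVP in the gas phase (between the molecules of the two sides, each as the data set optimised it on its own). For the back reaction it gives a reverse barrier in electronic energy at B3LYP-D3/TZVP in the gas phase (above the separate products, each as the data set optimised it on its own) that comes to 49.5 kcal/mol.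

What became of the forecast, item by item? On the barrier: the blind forecast of 62.0 kcal/mol for the barrier in electronic energy at B3LYP-D3/TZVP in the gas phase (above the reactant as the data set optimised it on its own) lies 25.2 kcal/mol under the calculated value. On the ring-closing distance: the blind forecast of 2.15 Å for C7-C1 at the transition state is 0.09 Å shorter than the calculated value and counts as a hit. On the carbon-nitrogen distance: the forecast of 2.05 Å for C7-N2 is 0.71 Å shorter than the calculated value. On the position of the saddle point: the blind forecast that the transition state would be late does not hold: the transition state is central.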